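The forecaster could see the structures, the bonds that change, the level and the medium. It could see no number of the calculation. I begin where it began, with the drawing. The reaction is `C[Si](C)(C)C[C:3]1=[C:1](C)[CH2:4][N:5]=[N:7][CH2:6]1>>C[Si](C)(C)C[C:3]([C:1](C)=[CH2:4])=[CH2:6].[N:7]#[N:5]`.

I read it piece by piece. The reactant is a six-membered ring. C3 and C1 share the carbon-carbon double bond. N5 and N7 share the nitrogen-nitrogen double bond. C1 carries a methyl group, and C3 carries a trimethylsilylmethyl group. C4 and C6 are methylene carbons, each bonded to a nitrogen. C6-N7 and C4-N5 break. C6-C3 rises to a double bond, and C1-C4 rises to a double bond. C3-C1 drops to a single bond. N5-N7 rises to a triple bond. Dinitrogen leaves and a diene stays behind.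

As drawn, from left to right, this step is a retro-Diels-Alder loss of dinitrogen from a 3,6-dihydropyridazine to a diene.

Now the forecaster's reasoning. The forecaster reasoned that the stability of dinitrogen and of the conjugated diene should make the step strongly exothermic. The forecaster expected the stable product and the six-electron cyclic array to keep the barrier modest. The forecaster judged that the methyl and silylmethyl groups would have small effects. The forecaster expected nearly equal carbon-nitrogen distances at the transition state, because the ring seemed symmetric in its breaking bonds. It expected C6-N7 to stretch a little further, since it thought that side should better carry developing radical or cationic character; that premise is probably mistaken, as it is the C4 side that shares such character with C3, β to silicon. The forecaster argued that a strongly exothermic pericyclic step should have an early transition state, so the breaking bonds should stretch only moderately.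

That leaves me three things to settle: the barrier, the two lengths, the look of the transition state.

I turn to the calculation. It locates the saddle point with a single imaginary frequency of 557i cm-1.

Energies come next. The level is ωB97M-V/def2-TZVP//B3LYP-D3(BJ)/def2-SVP in the gas phase and the energies are given in electronic energy, unless something else is named; a barrier is counted from the reactant at its lowest located minimum. The overall step carries a reaction energy of -33.6 kcal/mol in electronic energy between the separate, relaxed molecules of the two sides at ωB97M-V/def2-TZVP//B3LYP-D3(BJ)/def2-SVP in the gas phase. To get across, the molecule must clear a 15.6 kcal/mol barrier in electronic energy above the reactant at its lowest located minimum at ωB97M-V/def2-TZVP//B3LYP-D3(BJ)/def2-SVP in the gas phase. The blind forecast of 24.0 kcal/mol for the barrier in electronic energy above the reactant at its lowest located minimum at ωB97M-V/def2-TZVP//B3LYP-D3(BJ)/def2-SVP in the gas phase was 8.4 kcal/mol too high.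

Now the geometry, one bond at a time. The bond on the silylmethyl side runs from C6-N7 at 1.50 Å at the reactant end of the path to C6-N7 at 1.84 Å at the transition state. The forecast of 2.08 Å for C6-N7 was 0.24 Å too long. Its partner on the methyl side runs from C4-N5 at 1.50 Å at the reactant end of the path to C4-N5 at 1.85 Å at the transition state. The forecast of 2.02 Å for C4-N5 was 0.17 Å too long.

I want a second measure beside the distances. The charges are IAO charges and the bond orders are of Wiberg's kind, in the IAO basis, at B3LYP-D3(BJ)/def2-SVP. The breaking bonds stand at a bond order of 0.58 for C6-N7 at the transition state and a bond order of 0.57 for C4-N5. The new carbon-carbon double bonds show a bond order of 1.27 for C6-C3 and a bond order of 1.29 for C1-C4. The old ring double bond shows a bond order of 1.48 for C3-C1. The nitrogen pair shows a bond order of 2.35 for N5-N7.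

Next, the motion across the saddle point. Of the stretching of the two breaking bonds in the imaginary mode, C6-N7 makes up 49%.

Last comes the look of the transition state. C6-N7 has covered 39% of the way to its product bond order at the transition state, and C4-N5 has covered 40% of the way to its product bond order. At the transition state, C4-N5 and C6-N7 are about equally far along, with a synchronicity of 0.99 at the transition state. The path has a single stage. The two breaking bonds have made 40% of their change in bond order on average at the transition state. The blind forecast that the transition state would be early holds: this is an early transition state.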